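`CC(C)/[CH:7]=[CH:9]/[CH2:1][Se@:4](C)=[O:8]`

Take the ring of five atoms in which the bonds change: C7, C9, C1, Se4 and O8, as they stand in the reaction `CC(C)/[CH:7]=[CH:9]/[CH2:1][Se@:4](C)=[O:8]>>CC(C)[C@H:7]([CH:9]=[CH2:1])[O:8][Se:4]C`. On the left, Se4 holds both O8 and C1, while C7 and C9 share the double bond and C7 carries the isopropyl group. On the right, O8 stands on C7, and the double bond lies between C9 and C1 at the end of the chain. C7-O8 forms and C1-Se4 breaks in the same step. C9-C1 rises to a double bond, C7-C9 drops to a single bond, and Se4-O8 drops to a single bond. As drawn, from left to right, this step is a [2,3]-sigmatropic rearrangement of an allylic sulfoxide or selenoxide (the Mislow-Evans type).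

Anyone planning this move asks how high the climb is. But which number is meant by the barrier: the bare energy of the saddle point, or one with vibrations and temperature included? How far does that number move when the method changes, and what happens when a solvent is added?

First the ground rules: the level is ωB97M-V/def2-TZVP//B3LYP-D3(BJ)/def2-SVP in the gas phase and the energies are given in electronic energy, unless something else is named; a barrier is counted from the reactant at its lowest located minimum. The starting figure is a barrier in electronic energy above the reactant at its lowest located minimum at ωB97M-V/def2-TZVP//B3LYP-D3(BJ)/def2-SVP in the gas phase that comes to 15.2 kcal/mol. Zero-point vibrations come next, and with them the step has a barrier in electronic energy with zero-point energy above the reactant at its lowest located minimum at ωB97M-V/def2-TZVP//B3LYP-D3(BJ)/def2-SVP in the gas phase that comes to 14.8 kcal/mol. Enthalpy brings a barrier in enthalpy above the reactant at its lowest located minimum at ωB97M-V/def2-TZVP//B3LYP-D3(BJ)/def2-SVP in the gas phase that comes to 14.4 kcal/mol. Free energy then gives a barrier in free energy (harmonic, 1 atm) above the reactant at its lowest located minimum at ωB97M-V/def2-TZVP//B3LYP-D3(BJ)/def2-SVP in the gas phase that comes to 15.9 kcal/mol.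

The treatment of low modes after Grimme places the entropy of each vibration between that of a harmonic oscillator and that of a free rotor, the softer the vibration the closer to the rotor, and it leaves zero-point energy and enthalpy harmonic. With that treatment the step has a barrier in free energy (low modes after Grimme, 1 atm) above the reactant at its lowest located minimum at ωB97M-V/def2-TZVP//B3LYP-D3(BJ)/def2-SVP in the gas phase that comes to 15.4 kcal/mol. The standard state is the remaining switch, and the harmonic treatment there carries a barrier in free energy (harmonic, 1 M) above the reactant at its lowest located minimum at ωB97M-V/def2-TZVP//B3LYP-D3(BJ)/def2-SVP in the gas phase that comes to 15.9 kcal/mol. The Grimme treatment there carries a barrier in free energy (low modes after Grimme, 1 M) above the reactant at its lowest located minimum at ωB97M-V/def2-TZVP//B3LYP-D3(BJ)/def2-SVP in the gas phase that comes to 15.4 kcal/mol.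

Now keep the geometries and swap the method. Side by side, the barrier in electronic energy above the reactant at its lowest located minimum in the gas phase, always with the saddle point and the minima on both sides as optimised at B3LYP-D3(BJ)/def2-SVP, comes to 7.7 kcal/mol at B3LYP-D3(BJ)/def2-SVP, 12.3 kcal/mol at M06-2X/6-31G(d), 15.3 kcal/mol at M06-2X/def2-TZVP, 16.7 kcal/mol at ωB97X-D/def2-TZVP and 15.2 kcal/mol at ωB97M-V/def2-TZVP. Each method can also be set against the one that made the geometries. In the opening comparison, in electronic energy in the gas phase, the change from B3LYP-D3(BJ)/def2-SVP to M06-2X/6-31G(d)//B3LYP-D3(BJ)/def2-SVP raises the barrier, counted from the reactant at its lowest located minimum, by 4.6 kcal/mol. In the next, in electronic energy in the gas phase, the change from B3LYP-D3(BJ)/def2-SVP to M06-2X/def2-TZVP//B3LYP-D3(BJ)/def2-SVP raises the barrier, counted from the reactant at its lowest located minimum, by 7.6 kcal/mol. In the third, in electronic energy in the gas phase, the change from B3LYP-D3(BJ)/def2-SVP to ωB97X-D/def2-TZVP//B3LYP-D3(BJ)/def2-SVP raises the barrier, counted from the reactant at its lowest located minimum, by 9.0 kcal/mol.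

Solvent comes in at the end, with two continuum models for each of two solvents. With the opening solvent, going from the gas phase to a conductor-like polarizable continuum model of acetonitrile at B3LYP-D3(BJ)/def2-SVP, in electronic energy, raises the barrier, counted from the reactant at its lowest located minimum, by 3.5 kcal/mol. With its other model, going from the gas phase to the SMD (solvation model based on density) continuum model of acetonitrile at B3LYP-D3(BJ)/def2-SVP, in electronic energy, raises the barrier, counted from the reactant at its lowest located minimum, by 3.4 kcal/mol. Turning to the second solvent, going from the gas phase to a conductor-like polarizable continuum model of toluene at B3LYP-D3(BJ)/def2-SVP, in electronic energy, raises the barrier, counted from the reactant at its lowest located minimum, by 1.8 kcal/mol. Once more with the other model, going from the gas phase to the SMD (solvation model based on density) continuum model of toluene at B3LYP-D3(BJ)/def2-SVP, in electronic energy, raises the barrier, counted from the reactant at its lowest located minimum, by 1.7 kcal/mol.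

Where does the step lead? The path shows a reaction energy in electronic energy between the minima at the two ends of the path at B3LYP-D3(BJ)/def2-SVP in the gas phase that comes to -18.2 kcal/mol. The step has a reaction energy in electronic energy between the minima at the two ends of the path at ωB97M-V/def2-TZVP//B3LYP-D3(BJ)/def2-SVP in the gas phase that comes to -15.8 kcal/mol.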